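`[CH:5]#[N+:7][NH-:9].COC[C:8]#[N:3]`

The bonds to be made and broken lie between C5, N3, N9 and C8 in `[CH:5]#[N+:7][NH-:9].COC[C:8]#[N:3]>>COC[c:8]1[nH:9][n:7][cH:5][n:3]1`.

The step drawn here, read from left to right, is a 1,3-dipolar cycloaddition of a nitrile imine to a cyano group.

What are the two reactants? One is the nitrile imine `[CH:5]#[N+:7][NH-:9]`, with a triple bond between C5 and N7. C5 bears one hydrogen, N7 carries the formal plus charge, and N9 carries the formal minus charge and one hydrogen. The other is `COC[C:8]#[N:3]`, whose cyano group has its triple bond between C8 and N3, with a methoxymethyl group on C8.

What stands on the product side? One molecule stands there, `COC[c:8]1[nH:9][n:7][cH:5][n:3]1`, a triazole whose five-membered ring holds three nitrogens and two carbons. The formal charges of N7 and N9 are gone from this drawing.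

Which bonds are new, and which are gone? C5-N3 is a new bond, joining the carbon end of the nitrile imine to the cyano nitrogen. N9-C8 is a new bond as well, joining the nitrogen end to the cyano carbon. C5-N7 and N3-C8, triple bonds on the reactant side, are ring bonds on the product side.

Throughout this class two molecules become one; both reaction energies are differences between the separate, relaxed molecules of the two sides, product side less reactant side; a single level serves throughout, B3LYP-D3(BJ)/def2-SVP in the gas phase, for geometries and harmonic frequencies too. In electronic energy the reaction energy is -84.5 kcal/mol, with zero-point energy -78.1 kcal/mol: this step's correction comes to +6.4 kcal/mol. The correction is a change in zero-point energy, the energy that every vibration keeps even at absolute zero: one molecule made from two has more vibrations than the two had together. For the 22,029 computed steps of whatever class in which two molecules become one, the largest with 28 non-hydrogen atoms, the middle one of the corrections is +4.5 kcal/mol; four in five stay between +3.4 kcal/mol and +5.6 kcal/mol; so a step of no known class is estimated by its electronic reaction energy plus 4.5 kcal/mol, with 1.1 kcal/mol as the margin. That margin comes from the classes counted, most of them cycloadditions, and holds less often outside them. For the 63 steps counted in this class alone the correction has a median of +5.4 kcal/mol and spans +5.0 kcal/mol to +6.5 kcal/mol in four cases of five; this step lies inside that range. For a further step of the class: add 5.4 kcal/mol to its electronic reaction energy to obtain the one with zero-point energy; margin 1.1 kcal/mol, as far as that range reaches from the median; the two margins come from how far the corrections scatter; the error of the level itself is in neither. For this step the count of molecules alone leads to -80.0 kcal/mol, the calculation to -78.1 kcal/mol: a gap of 1.9 kcal/mol, outside the count's margin of 1.1 kcal/mol. Worked with the class's median, -84.5 kcal/mol plus 5.4 kcal/mol comes to -79.1 kcal/mol, 1.0 kcal/mol from the computed -78.1 kcal/mol, inside the class's margin of 1.1 kcal/mol; the nearer estimate is the class's.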